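On the left of `O=[N+]([O-])c1cccc(-c2cc[c:4]([N:9]=[N+:6]=[N-:2])[n:8]c2)c1>>O=[N+]([O-])c1cccc(-c2cc[c:4]3[n:9][n:6][n:2][n:8]3c2)c1`, C4 is a ring carbon of a pyridine and carries an azide group, bound through N9. Its neighbour in the ring is N8, the pyridine nitrogen, which bears no substituent. As drawn, from left to right, this step is an azide-tetrazole ring closure.

What is each molecule? The reactant is a pyridine with two substituents. One is the azide group on C4. The other is a phenyl ring with a nitro group in the meta position, and it stands on the ring carbon that lies one carbon away from N8. The azide group is a chain of three nitrogens, N9, N6 and N2, with a formal positive charge on N6 and a formal negative charge on N2. The product holds a five-membered ring fused to a six-membered ring, and the nitrophenyl group stands on the six-membered one. The new ring is made up of C4, N9, N6, N2 and N8. C4 and N8 belong to both rings.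

Which bonds are new, and which are gone? N8-N2 is the one new bond. No bond breaks. C4-N9, drawn single on the left, gains double-bond character on the right.

What do the reacting nitrogens look like on each side? N2, bound to N6 alone on the left, has N6 and N8 as neighbours on the right. N8 has two ring neighbours on the left and three on the right, N2 among them. The formal charges on N6 and N2 are absent from the product as drawn.

Electronic energies in the gas phase are used throughout; the geometries come from B3LYP-D3(BJ)/def2-SVP and stay the same at both levels; reaction energies are differences between the reactant and the product, each at its lowest located minimum.

From B3LYP/def2-SVP to B3LYP-D3(BJ)/def2-SVP this step's reaction energy goes from 3.3 kcal/mol to 2.5 kcal/mol; the shift is -0.8 kcal/mol.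

For this class (401 counted steps), the same change of level shifts the reaction energy by -0.8 kcal/mol in the median, by -1.2 kcal/mol to -0.3 kcal/mol in eight of ten; this step, one of those counted, lies inside that span.

As to a further step of the class, take 0.8 kcal/mol off the value at B3LYP/def2-SVP, and the result estimates that step's reaction energy at B3LYP-D3(BJ)/def2-SVP, allowing 0.5 kcal/mol, as far as that span reaches from the median; that margin is on the change of level alone.

Worked on this step, 3.3 kcal/mol less 0.8 kcal/mol makes 2.5 kcal/mol: the value at B3LYP-D3(BJ)/def2-SVP, to the tenth. On the same geometries the more reliable ωB97M-V/def2-TZVP gives this step a reaction energy of -3.4 kcal/mol. In electronic energy the step is therefore downhill, not uphill.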